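`[Pd:3]<-1([c:4]2c(OC)cc(c3c2oc(C(OCC)=O)c3C)OC)(<-[CH2:2]=[CH2:1]1)(<-[P:5](C(C)C)(C(C)C)C(C)C)[Br:6]`

Both sides of the step carry the same benzofuran frame: an ethyl ester and a methyl group sit on the furan ring, and a pair of methoxy groups sit on the benzene ring, one of them on the carbon next to C4. P5 and Br6 also stay bonded to Pd3 on both sides, and the isopropyl groups stay on P5.

Here is the step. `[Pd:3]<-1([c:4]2c(OC)cc(c3c2oc(C(OCC)=O)c3C)OC)(<-[CH2:2]=[CH2:1]1)(<-[P:5](C(C)C)(C(C)C)C(C)C)[Br:6]>>[Pd:3]<-1([Br:6])(<-[P:5](C(C)C)(C(C)C)C(C)C)[CH2:2][CH2:1][c:4]21c(cc(OC)c1c(C)c(oc12)C(=O)OCC)OC`

Arrows mark atoms through which ligands lend electrons to the metal, and arrows from neighbouring carbons stand for one side-on hold. The step is an insertion of an alkene into a bond between palladium and an aryl carbon. In the start form, Pd3 holds the aryl carbon C4 and the alkene C2-C1, whose carbons carry only hydrogens. The source of both geometries and energies is OrbMol v2, a neural network potential. The ligands of Pd3 at the start include triisopropylphosphine and bromide. In the drawing C4-C1 forms while Pd3-C1 breaks, Pd3-C4 loosens, C2-C1 drops from a double to a single bond and Pd3-C2 turns from an arrow into a single bond. In the end form, C2 and C1 form a chain between Pd3 and the aryl ring, and Pd3, C2, C1 and C4 make up a ring.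

The drawing leaves some things open. How are the ligands arranged around Pd3 at each end of the step? On Pd3, C4 lies opposite Br6 at the start and C2 opposite P5 at the end; rearranged forms were not examined. Is the alkene already in position at the start, and is any turning included in the count? At the start the alkene already lies in the plane of the other ligands, and the cost of turning it from an upright form is not counted. Does C4 leave the metal completely once C1 has attached to it? At the end C4 still fills a site on Pd3, and the drawing gives this looser hold as an arrow.

Now for the shape, and how far along is each bond at the saddle point? C4-C1 runs from 2.68 Å at the start to 1.94 Å at the transition state and to 1.52 Å at the end. At the start Pd3-C4 is 2.02 Å, at the transition state 2.12 Å. Pd3-C1 passes from 2.40 Å at the start to 2.48 Å at the saddle point and to 2.69 Å at the end. At the saddle point Pd3-C2 is 2.08 Å, at the end 2.02 Å. C2-C1 is 1.42 Å at the saddle point, against 1.35 Å at the start and 1.51 Å at the end. And what happens to the ligands that stay on the metal? At the start Pd3-P5 is 2.29 Å, at the transition state 2.37 Å, at the end 2.48 Å. Pd3-Br6 stands at 2.48 Å at the saddle point, against 2.54 Å at the start and 2.45 Å at the end.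

OrbMol v2 imitates ωB97M-V/def2-TZVPD, and a small network trained at this level on like steps corrected the electronic energies. What does the climb cost, and where does the step finish in energy? The measure is gas-phase electronic energy, from the first minimum. The step asks for a climb of 15.7 kcal/mol to the saddle point. The barrier is that of a single initial conformer. Counted from the start, the final form is 2.0 kcal/mol lower. This is a single step of the cycle, from a complex treated as already formed.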